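Notes to self on `C=N[N:8](N)/[CH:5]=[CH:3]/C=O>>C=N[N@@+:8]1(N)[C@@H:3](C=O)[CH-:5]1`. Start with what the drawing shows. In `C=N[N:8](N)/[CH:5]=[CH:3]/C=O` the nitrogen N8 carries three things: an amino group, the nitrogen of a methylene imine unit, and the alkene carbon C5. C5 is doubly bonded to C3, and C3 bears the aldehyde group. N8 is already attached to C5, so a new link from N8 to C3 closes a ring of three atoms: N8, C5 and C3. In the drawn product `C=N[N@@+:8]1(N)[C@@H:3](C=O)[CH-:5]1` N8 carries a formal positive charge, C5 carries a formal negative charge, and the aldehyde still hangs on C3. As drawn, N8-C3 forms and nothing is cut. C5-C3 drops to a single bond.

What would one expect from this alone? The forecaster reasoned that N8 should be a poor nucleophile, since its lone pair was thought to be shared with the enal. It reasoned that the imine nitrogen and the amino group would pull on N8 as well. The forecaster judged the angle of attack to be awkward, and it reasoned that building a small ring should cost energy on the way. The forecaster argued that the aldehyde could give no help, since the new negative charge would land on C5 and not on the carbon that bears the carbonyl. It thought that separating charges with no surrounding medium would be costly. The forecaster concluded that the product should lie high above the reactant, that the barrier should be very high, and that the transition state should look like the product. The forecaster assumed a single smooth rise and a short descent, since only one bond was expected to form with no further event.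

Now along the path. Conventions for everything below: what follows is electronic energy at B3LYP-D3(BJ)/def2-SVP in the gas phase wherever nothing else is named, with each barrier counted from the minimum at the reactant end of the path. Also, the charges are IAO charges and the bond orders are of Wiberg's kind, in the IAO basis.

The thing to watch is the gap between N8 and C3. Near the start, at 1% of the stretch of the path in which the bonds change the electronic energy at B3LYP-D3(BJ)/def2-SVP in the gas phase is 64.4 kcal/mol above the minimum at the reactant end of the path, with N8-C3 at 2.14 Å (bond order 0.12).

Where is the top? The calculation says that the transition state lies at 61% of the stretch of the path in which the bonds change. On the position: the blind forecast that the transition state would be late holds: judged by how far the bond changes have come, the transition state is late.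

Then look at the same gap beyond the top, where at 76% of the stretch of the path in which the bonds change the electronic energy at B3LYP-D3(BJ)/def2-SVP in the gas phase is 86.8 kcal/mol above the minimum at the reactant end of the path, with N8-C3 at 1.65 Å (bond order 0.74). On the shape of the path: the blind forecast that the path would run in one stage holds: the path has a single stage.

How high is the climb? The calculation gives an 89.0 kcal/mol barrier in electronic energy above the minimum at the reactant end of the path at B3LYP-D3(BJ)/def2-SVP in the gas phase. A single-point check on the same geometries gives an 86.2 kcal/mol barrier in electronic energy above the minimum at the reactant end of the path at ωB97M-V/def2-TZVP//B3LYP-D3(BJ)/def2-SVP in the gas phase. On the height: the blind forecast of 50.0 kcal/mol for the barrier in electronic energy above the minimum at the reactant end of the path at B3LYP-D3(BJ)/def2-SVP in the gas phase came out 39.0 kcal/mol too low.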